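`CC[C:6]#[N+:8][O-:1].CO[C:3]1=[CH:2]CCC1=O`

The ring where everything happens has five atoms: C6, N8, O1, C3 and C2. Three of them come from one molecule and two from the other.

The three-atom unit belongs to `CC[C:6]#[N+:8][O-:1]`. C6 carries an ethyl group and is triply bonded to N8. N8 has the formal plus charge, and O1, bonded to N8 and to nothing else, has the formal minus charge. That ethyl group is the one substituent on this molecule.

The two-atom unit is the ring double bond of `CO[C:3]1=[CH:2]CCC1=O`, a ketone with a five-membered ring. Note to self, get the neighbours straight: C3 carries a methoxy group and is bonded directly to the carbonyl carbon. C2 carries one hydrogen and is bonded to a methylene carbon. A second methylene carbon links that one to the carbonyl carbon and closes the ring.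

Now the changes at the five atoms. C6-C2 forms, tying the ethyl-bearing carbon to the ring carbon with the hydrogen. O1-C3 forms, tying the oxygen to the methoxy-bearing ring carbon. C6-N8 drops to a double bond. C2-C3 drops to a single bond.

The product is `CC[C:6]1=[N:8][O:1][C@@:3]2(OC)C(=O)CC[C@@H:2]12`, two five-membered rings that share the atoms C2 and C3. The new ring runs C6, N8, O1, C3, C2 and back to C6. The old ring keeps its carbonyl group and both methylene carbons. Where the groups end up: the ethyl group stays on C6, now a ring carbon. The methoxy group stays on C3, which also holds O1, the carbonyl carbon and C2, and has no hydrogen. C2 keeps its hydrogen. The product is drawn with no formal charges, and with a defined configuration at C3 and at C2.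

31 reactions that we have computed ourselves make up a card of this reaction's class: each, as drawn, a 1,3-dipolar cycloaddition of a nitrile oxide to an alkene, each with a path that joins its two ends; all of them pair a nitrile oxide with a cyclic enone, come from parent structures in which the group on the nitrile oxide's carbon and the group on the double-bond carbon beside the carbonyl carbon of the cyclopentenone are varied, and have 13 to 17 non-hydrogen atoms in all. A barrier counts from the separated molecules; all energies are electronic, at ωB97M-V/def2-TZVP//B3LYP-D3(BJ)/def2-SVP in the gas phase. Eight of ten barriers of the card lie between 7.8 kcal/mol and 14.8 kcal/mol; the median is 11.9 kcal/mol. The card's test on itself: each member is left out in turn and given the median of the others; the mean absolute error is 2.2 kcal/mol, and 58% of the estimates lie within two kcal/mol. This reaction's own estimate, made without it, is 11.7 kcal/mol. The calculation gives a barrier of 11.9 kcal/mol. That lies inside the span of the card's middle eight tenths. The estimate missed by 0.2 kcal/mol, too low; that is smaller than the card's mean error of 2.2 kcal/mol. At the saddle point, for C6-C2 the card's middle eight tenths run from 2.10 Å to 2.29 Å, the card's estimate is 2.20 Å, the calculated length 2.16 Å; for O1-C3 the card's middle eight tenths run from 2.11 Å to 2.58 Å, the card's estimate is 2.36 Å, the calculated length 2.57 Å. By how far its bonds have changed, this is an early transition state.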